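`O[CH:4]1C[CH:7]1[NH2:2].[CH2:3]=[CH2:9]`

Two bonds have to be made, C3-H2 and C4-C9, and two have to be broken, N2-H2 and C4-C7. The reactants are the aminocyclopropanol `O[CH:4]1C[CH:7]1[NH2:2]` and ethene, `[CH2:3]=[CH2:9]`; the single product is `[H]/[N:2]=[CH:7]/C[CH:4](O)[CH2:9][CH3:3]`. As drawn, C4 and C7 are neighbours in a three-membered carbon ring. C4 bears the hydroxyl group and C7 bears the amino group, whose nitrogen N2 holds H2. In the product the small ring is open, C4 is bonded to C9, the former H2 stands on C3, C7-N2 rises to a double bond and C9-C3 drops to a single bond. The reacting atoms N2, H2, C3, C9, C4 and C7 form a ring of six atoms at the saddle point. What the drawings leave open is how the four forming and breaking bonds stand at that one geometry, and what the step costs.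

The RGD1 data set gives the saddle point and the energies: electronic energies at B3LYP-D3/TZVP in the gas phase, each side as the set optimised it, each molecule on its own. Ours, on the set's geometries, are the bond orders (Wiberg, IAO basis) and the IAO charges, at B3LYP-D3(BJ)/def2-SVP. The set assigned the saddle point to this reaction with a trained classifier, and it reports no path followed from it at a DFT level.

How long are the four bonds at the saddle point? The optimised structure has lengths of 1.50 Å for C3-H2 and 2.25 Å for C4-C9 and 1.21 Å for N2-H2 and 2.05 Å for C4-C7 at the transition state. How do the two bonds to H2 compare in their share of change? By the computed bond orders, at the transition state, N2-H2 and C3-H2 are about equally far along. The ring bond can be set against the bond from nitrogen to hydrogen in the same way: at the transition state, C4-C7 is further along than N2-H2. In shares of change, C4-C7 has made 57% of its change in bond order at the transition state, and N2-H2 has made 40% of its change in bond order. Does the saddle point look like one side or the other? On that question the four forming and breaking bonds have made 44% of their change in bond order on average, and the transition state is central.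

How high is the barrier? The calculation gives a 51.6 kcal/mol barrier above the separate reactants. For the two sides set against each other, the data set has a reaction energy that comes to -44.7 kcal/mol. The way back has a reverse barrier above the product that comes to 96.3 kcal/mol. A second calculation, at the more reliable ωB97M-V/def2-TZVP//B3LYP-D3(BJ)/def2-SVP and with each molecule at its lowest located minimum, gives this step a forward barrier of 60.6 kcal/mol.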